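Let us put both structures up and read them slowly. The reactant is `N#C[C@@H]1[C@@H]2[CH2:3][C@@H:2]2[O:6]1`, the product `N#C[C@@H]1[C@H]([CH3:3])[C-:2]=[O+:6]1`. In the reactant a three-membered carbon ring shares an edge with a four-membered ring that holds the oxygen O6. C2 sits in both rings: it is bonded to O6, to the methylene carbon C3, to the other shared ring carbon, and it carries H2. C3 is the tip of the small ring, bonded to C2 and to that same shared carbon. The cyano group stands on the ring carbon on the other side of O6, so it is next to O6 and one atom removed from C2.

Now the product. The four-membered ring is still there, the small ring is gone, and C3 has become a methyl group on the neighbouring ring carbon. So C2-C3 breaks, C2-H2 breaks and C3-H2 forms: the hydrogen passes from C2 to the carbon that is leaving it. C2 is left with two neighbours and is drawn with a negative formal charge, O6 with a positive one, and O6-C2 rises to a double bond.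

At the saddle point H2, C2 and C3 make up a three-membered ring of reacting atoms, and O6-C2 lies outside it. The saddle point and the minima on both sides of it are optimised at B3LYP-D3(BJ)/def2-SVP; the other levels are single points on these geometries.

What do we want to know? How high is the climb for this hydrogen shift with ring opening? What does each of the levels give for it? And how much energy does the product end cost?

Before any energy goes on the board, our convention: unless something else is named, an energy here is an electronic energy at B3LYP-D3(BJ)/def2-SVP in the gas phase, and a barrier is counted from the minimum at the reactant end of the path.

For the climb itself, the barrier in electronic energy above the minimum at the reactant end of the path in the gas phase, always with the saddle point and the minima on both sides as optimised at B3LYP-D3(BJ)/def2-SVP, comes to 56.4 kcal/mol at B3LYP-D3(BJ)/def2-SVP, 56.6 kcal/mol at B3LYP/def2-SVP and 55.6 kcal/mol at ωB97M-V/def2-TZVP.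

Now the two ends of the path. At the geometry's own level we have a reaction energy in electronic energy between the minima at the two ends of the path at B3LYP-D3(BJ)/def2-SVP in the gas phase that comes to 28.8 kcal/mol. The next level yields a reaction energy in electronic energy between the minima at the two ends of the path at B3LYP/def2-SVP//B3LYP-D3(BJ)/def2-SVP in the gas phase that comes to 29.1 kcal/mol. The third one has a reaction energy in electronic energy between the minima at the two ends of the path at ωB97M-V/def2-TZVP//B3LYP-D3(BJ)/def2-SVP in the gas phase that comes to 27.8 kcal/mol.

That leaves the shifts of the barrier, in the same order of levels. Set against B3LYP-D3(BJ)/def2-SVP, B3LYP/def2-SVP//B3LYP-D3(BJ)/def2-SVP moves the barrier, counted from the minimum at the reactant end of the path, by 0.1 kcal/mol, which counts as about the same, both in electronic energy in the gas phase. Set against B3LYP-D3(BJ)/def2-SVP, ωB97M-V/def2-TZVP//B3LYP-D3(BJ)/def2-SVP moves the barrier, counted from the minimum at the reactant end of the path, by 0.8 kcal/mol, which counts as about the same, both in electronic energy in the gas phase.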